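`C[N@+:5](c1ccc(C#N)cc1)([CH2:6][C:7]#[CH:8])[O-:2]`

A new bond C8-O2 has to be made and the bond C6-N5 has to be broken in the reaction `C[N@+:5](c1ccc(C#N)cc1)([CH2:6][C:7]#[CH:8])[O-:2]>>C[N:5](c1ccc(C#N)cc1)[O:2][CH:8]=[C:7]=[CH2:6]`. The step drawn here, read from left to right, is a [2,3] shift of propargylamine N-oxides to O-allenyl hydroxylamines. In the reactant `[CH:8]#[C:7][CH2:6][N@@+:5](C)([O-:2])c1ccc(C#N)cc1`, N5 carries a formal positive charge and four different substituents: O2, which bears the formal negative charge; a methyl group; a phenyl ring with a cyano group para to N5; and a propargyl group. In the propargyl group, C6 is a methylene carbon bonded to N5 and C7, and a triple bond joins C7 to C8, which bears one hydrogen. O2 and C8 are unbonded in the reactant and stand at the two ends of the chain O2, N5, C6, C7, C8. The product `[CH2:6]=[C:7]=[CH:8][O:2][N:5](C)c1ccc(C#N)cc1` has the new C8-O2 bond and has lost C6-N5. C7-C6 and C8-C7 are both double bonds in it, forming an allene with C6 as its terminal methylene and C8 bearing O2 and one hydrogen. N5 is formally neutral and bears O2, the methyl group and the aryl ring. The two barriers are taken from the reactant at its lowest located minimum; one level serves throughout, B3LYP-D3(BJ)/def2-SVP in the gas phase, for geometries and harmonic frequencies too; in this class one molecule passes through the saddle point. A barrier with zero-point energy is the electronic barrier plus the change in the energy that vibrations retain at absolute zero. On this step a correction of -1.6 kcal/mol links the electronic barrier, 12.1 kcal/mol, to the barrier with zero-point energy, 10.5 kcal/mol. 36 of this class's steps give a median correction of -1.7 kcal/mol; their middle four fifths span -1.8 kcal/mol to -1.6 kcal/mol; the step told here lies at the upper end of that range. The rule to carry over: electronic barrier less 1.7 kcal/mol gives the barrier with zero-point energy, within 0.1 kcal/mol for at least four in five counted steps. What the median correction gives here, 10.4 kcal/mol, misses the computed 10.5 kcal/mol by 0.1 kcal/mol: inside the margin. With the geometries unchanged, a better level, ωB97M-V/def2-TZVP, gives this step an electronic barrier of 21.8 kcal/mol.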